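I start from the drawing: `C[CH:1]=[N+:8]=[N-:3].CC(C)N(C)[C:2]#[N:6]>>CC(C)N(C)[C:2]1=[N:6][N:3]=[N:8][C@@H:1]1C`. C1 carries a methyl group and one hydrogen, and it is bonded to N8, the middle nitrogen, whose other neighbour is the terminal N3. C2 is the cyano carbon, and it carries an amino nitrogen with a methyl group and an isopropyl group. The step drawn here, read from left to right, is a 1,3-dipolar cycloaddition of a diazo compound to a nitrile. I sort the atoms next: partner A is `C[CH:1]=[N+:8]=[N-:3]`, which bears C1, N3 and N8, and partner B is `CC(C)N(C)[C:2]#[N:6]`, which bears C2 and N6.

Now the bonds. Two bonds form, C1-C2 and N3-N6. C1-N8 drops to a single bond. C2-N6 drops to a double bond. The product ring has five atoms. Several things stay open. How long are the new bonds at the transition state? Which of them has come further? Which partner gives electrons? How high is the climb?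

I take the geometry. The optimised structure has C1-C2 at 2.07 Å and N3-N6 at 2.32 Å at the transition state. At the other end of the path I find C1-C2 at 1.51 Å at the product end of the path and N3-N6 at 1.40 Å.

To judge progress, I fix my terms: by bond order is meant the Wiberg bond order in the IAO basis, by charge the IAO charge, at B3LYP-D3(BJ)/def2-SVP. The new bonds show C1-C2 with a bond order of 0.39 at the transition state and N3-N6 with a bond order of 0.26. Of the drawn multiple bonds, I read C1-N8 with a bond order of 1.20 and C2-N6 with a bond order of 2.38. At the transition state, N3-N6 is less advanced than C1-C2. C1-C2 stands at 40% of its change in bond order at the transition state, and N3-N6 stands at 23% of its change in bond order. Where does that place the structure on the path? The transition state is early, and the path runs in one stage.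

Which way do electrons go? Partner A has given up 0.20 e of charge at the transition state, and partner B has taken up 0.20 e of charge at the transition state. I check the orbitals too: the gap from the HOMO of partner A to the LUMO of partner B at B3LYP-D3(BJ)/def2-SVP, 6.6 eV, is larger than the gap from the HOMO of partner B to the LUMO of partner A at B3LYP-D3(BJ)/def2-SVP, 5.3 eV.

Now the climb. What follows is electronic energy at B3LYP-D3(BJ)/def2-TZVP on geometries from B3LYP-D3(BJ)/def2-SVP in the gas phase wherever nothing else is named, with each barrier counted from the separated molecules. The calculation gives a barrier in electronic energy above the separated molecules at B3LYP-D3(BJ)/def2-TZVP//B3LYP-D3(BJ)/def2-SVP in the gas phase that comes to 19.6 kcal/mol. What does bending each partner cost, and what comes back when they meet? The 19.0 kcal/mol of electronic energy to distort partner A, the 15.5 kcal/mol of electronic energy to distort partner B and the electronic interaction energy of -17.8 kcal/mol between them add up to the barrier of 16.7 kcal/mol in electronic energy above the separated molecules at B3LYP-D3(BJ)/def2-SVP in the gas phase. Where does the step end? It ends with a reaction energy of -19.7 kcal/mol in electronic energy between the separate, relaxed molecules of the two sides at B3LYP-D3(BJ)/def2-TZVP//B3LYP-D3(BJ)/def2-SVP in the gas phase. B3LYP-D3(BJ)/def2-TZVP puts this step's reaction energy too high: on the same geometries ωB97M-V/def2-TZVP gives -27.3 kcal/mol.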